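I look at `COC(=O)[C:4]1=[CH:8]C[CH:1]=[CH:3]1.C1COC([CH:5]=[O:6])O1>>COC(=O)[C:4]1=[CH:3][C@H:1]2C[C@@H:8]1[C@@H:5](C1OCCO1)[O:6]2` and list the bonds that have to be made and broken. C8-C5 forms. C1-O6 forms. No pair of atoms comes apart as drawn, so what gets undone are double bonds. C5-O6 drops to a single bond. C8-C4 drops to a single bond. C3-C1 drops to a single bond. C4-C3 rises to a double bond.

I check the ends. C8, C4, C3 and C1 run in a row in the five-membered ring of the diene, and the methylene group links C8 to C1. The ester group stands on C4 and stays there. On the other side, C5 carries the five-membered ring with its two oxygens, and that ring stays on C5 as well.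

As drawn, from left to right, this step is a hetero-Diels-Alder reaction of a diene with a heterodienophile.

At the saddle point the reacting atoms form a ring of six atoms, and the shape is endo. That saddle point and the minima on both sides were optimised at B3LYP-D3(BJ)/def2-SVP. Every other level here is a single point on those structures.

So I have three questions. How high is the barrier where the structures were found? What reaction energy goes with it? How far do the two numbers differ from level to level?

The level is B3LYP-D3(BJ)/def2-SVP in the gas phase, the energies are given in electronic energy and a barrier is counted from the separated molecules, unless something else is named. I start there. The climb to the saddle point is a 7.4 kcal/mol barrier in electronic energy above the separated molecules at B3LYP-D3(BJ)/def2-SVP in the gas phase. For the whole step I get a reaction energy that comes to -17.9 kcal/mol in electronic energy between the separate, relaxed molecules of the two sides at B3LYP-D3(BJ)/def2-SVP in the gas phase.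

Now the single points, one name at a time. What does B3LYP/6-31G(d) give? The climb comes out as a 17.5 kcal/mol barrier in electronic energy above the separated molecules at B3LYP/6-31G(d)//B3LYP-D3(BJ)/def2-SVP in the gas phase. The whole step comes to a reaction energy that comes to -8.1 kcal/mol in electronic energy between the separate, relaxed molecules of the two sides at B3LYP/6-31G(d)//B3LYP-D3(BJ)/def2-SVP in the gas phase. With B3LYP-D3(BJ)/def2-SVP as the reference, B3LYP/6-31G(d)//B3LYP-D3(BJ)/def2-SVP gives a barrier, counted from the separated molecules, that is 10.1 kcal/mol higher, in electronic energy in the gas phase.

Next I take ωB97X-D/def2-SVP, which carries the basis set of the level where the structures were found. Here the climb is a 10.6 kcal/mol barrier in electronic energy above the separated molecules at ωB97X-D/def2-SVP//B3LYP-D3(BJ)/def2-SVP in the gas phase. The whole step has a reaction energy that comes to -22.1 kcal/mol in electronic energy between the separate, relaxed molecules of the two sides at ωB97X-D/def2-SVP//B3LYP-D3(BJ)/def2-SVP in the gas phase. With B3LYP-D3(BJ)/def2-SVP as the reference, ωB97X-D/def2-SVP//B3LYP-D3(BJ)/def2-SVP gives a barrier, counted from the separated molecules, that is 3.2 kcal/mol higher, in electronic energy in the gas phase.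

I keep that name and swap the basis set. What does ωB97X-D/def2-TZVP give? The climb is a 16.1 kcal/mol barrier in electronic energy above the separated molecules at ωB97X-D/def2-TZVP//B3LYP-D3(BJ)/def2-SVP in the gas phase. The whole step has a reaction energy that comes to -14.6 kcal/mol in electronic energy between the separate, relaxed molecules of the two sides at ωB97X-D/def2-TZVP//B3LYP-D3(BJ)/def2-SVP in the gas phase. With B3LYP-D3(BJ)/def2-SVP as the reference, ωB97X-D/def2-TZVP//B3LYP-D3(BJ)/def2-SVP gives a barrier, counted from the separated molecules, that is 8.7 kcal/mol higher, in electronic energy in the gas phase.

One name remains, on that same basis set: ωB97M-V/def2-TZVP. The climb there is a 12.9 kcal/mol barrier in electronic energy above the separated molecules at ωB97M-V/def2-TZVP//B3LYP-D3(BJ)/def2-SVP in the gas phase. The whole step has a reaction energy that comes to -18.0 kcal/mol in electronic energy between the separate, relaxed molecules of the two sides at ωB97M-V/def2-TZVP//B3LYP-D3(BJ)/def2-SVP in the gas phase. With B3LYP-D3(BJ)/def2-SVP as the reference, ωB97M-V/def2-TZVP//B3LYP-D3(BJ)/def2-SVP gives a barrier, counted from the separated molecules, that is 5.5 kcal/mol higher, in electronic energy in the gas phase.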